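`Cl[C:1]#[N+:5][O-:9].C1CC[C:3](=[S:8])CC1`

What does one group on C1 do to a ring closure? Look at the chloro member, drawn with labels on the reacting atoms: `Cl[C:1]#[N+:5][O-:9].C1CC[C:3](=[S:8])CC1>>Cl[C:1]1=[N:5][O:9][C:3]2(CCCCC2)[S:8]1`. Two bonds form here, C1-S8 and O9-C3, while C1-N5 drops from a triple to a double bond and S8-C3 drops to a single bond. The new ring holds C1, N5, O9, C3 and S8, five atoms, and C3 stays in its six-membered carbon ring as well. Now take away the chlorine. In the trifluoromethyl member `[O-:9][N+:5]#[C:1]C(F)(F)F` stands where `[O-:9][N+:5]#[C:1]Cl` stood, and `S=C1CCCCC1` stays untouched. Where does the change sit? Right on C1, an atom at which a new bond forms, and nothing else in the two reactions differs.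

You have three questions in front of you. What happens to the barrier? Which of the new bonds shows the change at the transition state? And what becomes of the charges on the atoms that meet there?

Start with the energy, and fix the setting. The setting, unless another is named: electronic energy, ωB97M-V/def2-TZVP//B3LYP-D3(BJ)/def2-SVP, the gas phase, with a barrier measured from the separated molecules. What does the exchange of groups do? From the trifluoromethyl member to the chloro member the barrier in electronic energy above the separated molecules at ωB97M-V/def2-TZVP//B3LYP-D3(BJ)/def2-SVP in the gas phase goes down by 7.3 kcal/mol, from 9.1 kcal/mol to 1.8 kcal/mol. You can set a second pair of numbers beside that one: the barrier in electronic energy above the separated molecules at B3LYP-D3(BJ)/def2-SVP in the gas phase for the trifluoromethyl member, 4.0 kcal/mol, is higher than that for the chloro member, -2.3 kcal/mol.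

Now open up each transition state, with a convention for the words to come. By bond order is meant the Wiberg bond order in the IAO basis, by charge the IAO charge, at B3LYP-D3(BJ)/def2-SVP. Which bond do you ask about now? C1-S8, the one at the carbon that bears the group. How far has it come? The share of its change in bond order that C1-S8 has made at the transition state of the chloro member, 20%, is smaller than that at the transition state of the trifluoromethyl member, 31%. Inside the trifluoromethyl member you can also set the two new bonds against each other: C1-S8 is further along than O9-C3 at the transition state of the trifluoromethyl member. And O9-C3, the other new bond, with C3 at its end? The two members are about the same in the share of its change in bond order that O9-C3 has made and the charge on C3, all at the transition state. Where on the path do the two transition states stand? The transition state is early in both members.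

Back to the carbon that carries the group. What charge sits on C1? The charge on C1 at the transition state of the chloro member, -0.05 e, is more positive than that at the transition state of the trifluoromethyl member, -0.08 e. Where does each step end? The reaction energy in electronic energy between the separate, relaxed molecules of the two sides at ωB97M-V/def2-TZVP//B3LYP-D3(BJ)/def2-SVP in the gas phase for the chloro member, -58.3 kcal/mol, is lower than that for the trifluoromethyl member, -54.1 kcal/mol.

Now S8, the atom that meets C1. What charge does it carry at each transition state? The charge on S8 at the transition state of the chloro member, -0.11 e, is more negative than that at the transition state of the trifluoromethyl member, 0.03 e. Does the barrier go along with the charge on S8? In this pair the lower barrier in electronic energy above the separated molecules at ωB97M-V/def2-TZVP//B3LYP-D3(BJ)/def2-SVP in the gas phase goes with the more negative charge on S8 at the transition state.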